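How far along its path does the saddle point of this step lie, and where does that place it among the steps of its class?

In the reactant `C[C@H](c1ccc(Br)cc1)[CH:4]=[O+:8][BH3-:7]`, C4 bears one hydrogen, a double bond to O8 and a single bond to one neighbouring carbon. That neighbouring carbon is a stereocentre, and it bears a methyl group, a hydrogen and a para-bromophenyl group. O8 carries a formal positive charge and is bonded to B7, which carries a formal negative charge. B7 bears three hydrogens, and H7 is one of them. The product is `C[C@H](c1ccc(Br)cc1)[CH2:4][O:8][BH2:7]`. There C4 bears two hydrogens, the former H7 and the one already present in the reactant, and it is joined to O8 by a single bond. O8 is bonded to B7, B7 bears two hydrogens, and neither atom has a formal charge. As drawn, from left to right, this step is a hydride shift from boron to carbon in the Lewis adduct of a borane and a carbonyl compound.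

One bond forms and one breaks as drawn: H7-C4 forms and B7-H7 breaks. In the reactant the reacting atoms are linked in the order C4, O8, B7, H7, and the new bond joins the two ends of that chain. C4-O8 drops to a single bond. B7 and O8 are bonded in both structures, and the drawing gives them a single line on each side. C4 goes from three neighbours to four, B7 goes from four neighbours to three, and O8 has two neighbours on both sides. The step has one reactant and one product, and no second molecule enters. The stereocentre next to C4 carries the same configuration mark in both labelled structures, and none of its bonds is among those that form or break. The methyl group and the para-bromophenyl group stand one atom away from C4 on both sides, and the bromine stays on its ring as drawn.

Energies are electronic, at B3LYP-D3(BJ)/def2-SVP in the gas phase, counted from the minimum at the reactant end of the path; how far a bond has come means the share made of its change in Wiberg bond order between the path's two ends. 15.0 kcal/mol is the barrier, -38.1 kcal/mol the reaction energy. The saddle point in numbers: H7-C4 2.10 Å (bond order 0.06) and B7-H7 1.24 Å (bond order 0.88). At the saddle point the two forming and breaking bonds have come 6% of their way on the mean; its class, 238 steps computed alike, has a median of 9%, with eight of ten from 5% to 13%: this step lies at the lower edge of that span, within a point of its end. Cut in two at their median reaction energy, -37.7 kcal/mol, these steps part so: the more downhill half has its saddle points at a median of 11%, the other half at 8%: 3 points apart, the more downhill half the further along, but step by step the tie is weak (a correlation of -0.25 between reaction energy and progress; short of -0.50): in this class the two halves do not part clearly; this step is of the more downhill half. Over 167 classes computed alike the classes' saddle points lie at a median of 26% in the most downhill third of the classes, by their median reaction energies (-107.9 kcal/mol to -35.0 kcal/mol), of 39% in the middle third and of 51% in the third at the uphill end (-7.8 kcal/mol to +38.4 kcal/mol); this step's class, at -37.7 kcal/mol, stands in the first third; for related steps textbooks know this direction, the more downhill the earlier the saddle point, as the Hammond postulate; inside this step's own class, as said, the halves do not show it. A next step of this step's class has 4 points to allow for around the class's median: eight of ten or more of its steps keep within that.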